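Seeing `[C@H]1(O)[C@H](CO)[N:4](C[C@@H]1NC(=O)C)Cc1ccccc1.C(=C)[CH2:1][Br:9]>>C=C[CH2:1][N@+:4]1(Cc2ccccc2)C[C@H](NC(C)=O)[C@@H](O)[C@@H]1CO.[Br-:9]`, the forecaster reasoned that the lone pair of N4 would attack C1 from the back side and that bromide would leave in the same act. The forecaster reasoned that two neutral molecules would become a charge-separated pair and that nothing around them would help the transition state. The forecaster pictured a late transition state on those grounds. It expected a well stretched C1-Br9 there, and it expected a fairly short N4-C1, clearly longer than in the product.

We stay with the forecaster for the height of the barrier. The forecaster reasoned that the vinyl group beside C1 would lower the barrier by overlapping with the reacting carbon. Bromide should help as a good leaving group. The benzyl group and the neighbouring carbon with its hydroxymethyl arm should exact some penalty at N4. The ring was thought to tie its substituents back somewhat and keep the lone pair accessible. The forecaster judged internal help to be the most important effect. The hydroxymethyl group and perhaps the ring hydroxyl should offer their hydrogens to the departing bromide and offset the cost of separating charge. The amide hydrogen might help too. Joining two molecules into one should then add a free energy cost on top of the electronic barrier.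

Let us give the step its name before we open the calculation.

The change drawn is a displacement of halide from an alkyl halide by a tertiary amine.

Now we turn to the numbers.

Both energies and geometries were taken from OrbMol v2, which is a neural network potential. Gas-phase free energy (Grimme's treatment of low modes, at 298 K and 1 atm) is meant, counted from the separate molecules, unless said otherwise.

How large is the barrier? The calculation gives a barrier of 34.2 kcal/mol. The blind forecast of 26.0 kcal/mol for the barrier was 8.2 kcal/mol too low. The barrier rests on one initial conformer.

Next we ask about the two bonds. GFN2-xTB supplied charges and Wiberg bond orders. At the saddle point we read a bond order of 0.31 for N4-C1 in the transition structure and a bond order of 0.46 for C1-Br9.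

We look at the two molecules as wholes. The substrate has given up charge at the saddle point, and the allyl bromide has taken up charge at the saddle point.

Now the distances, and we take the new bond. In the product we write N4-C1 at 1.52 Å at the end of the path, and in the optimised saddle point we find N4-C1 at 2.05 Å at the transition state. The guess of 2.10 Å for N4-C1 ended up 0.05 Å too long.

C1-Br9 breaks in this step. On the reactant side we have a C1-Br9 length of 1.97 Å at the start of the path, and the saddle point shows C1-Br9 of length 2.58 Å in the transition state. The guess of 2.50 Å for C1-Br9 lay 0.08 Å too short. The potential aims to copy ωB97M-V in def2-TZVPD.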